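On seeing `c1ccc([N-:7][N+:5]#[CH:6])cc1.C[C:8]#[C:1]c1ccco1>>C[c:8]1[n:7](-c2ccccc2)[n:5][cH:6][c:1]1-c1ccco1`, the forecaster thought that both new bonds should form in a single transition state. As drawn, from left to right, this step is a 1,3-dipolar cycloaddition of a nitrile imine to an alkyne. Partner A is `[CH:6]#[N+:5][N-:7]c1ccccc1`, which bears N5, C6 and N7, and partner B is `C[C:8]#[C:1]c1ccco1`, which bears C1 and C8. As drawn, C6 carries one hydrogen, N5 stands in the middle of the chain with a formal plus charge, and N7 carries the phenyl ring and a formal minus charge. In the alkyne, C1 carries the furyl ring and C8 the methyl group. The new bonds are C6-C1 and N7-C8, so a five-membered ring closes.

The forecaster reasoned that turning the linear dipole and the linear triple bond into the product ring should release a great deal of energy. It concluded that the step should be strongly exothermic and that the transition state should be early. The two ends of the dipole were not expected to behave alike. The forecaster judged C6 to be the more nucleophilic end because it carries only hydrogen. It argued that N7 would be the more sluggish end, since its lone pair is delocalised into the phenyl ring. C1 was thought to be the better bonding site for the carbon end of the dipole. The forecaster inferred that C6-C1 should be the more advanced bond and that N7-C8 should stay the longer of the two. For the barrier, the forecaster thought that substituents on both alkyne carbons would add some cost. It expected the furyl ring to twist slightly out of conjugation as well. It reasoned that the high reactivity of the dipole and a good frontier orbital match should offset that cost.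

The geometry of the saddle point comes next. The optimised structure has C6-C1 at 2.30 Å at the transition state. The forecast of 2.20 Å for C6-C1 came out 0.10 Å too short, which counts as a hit. On the nitrogen side the computed geometry has N7-C8 at 2.55 Å. The forecast of 2.50 Å for N7-C8 came out 0.05 Å too short, which counts as a hit. The product end gives the measure of these distances, with C6-C1 at 1.42 Å at the product end of the path and N7-C8 at 1.38 Å. At this saddle point the reacting atoms form a ring of five atoms. The motion across it appears as a single imaginary frequency of 329i cm-1, and of the stretching of the two forming bonds in the imaginary mode, C6-C1 makes up 80%.

A length alone leaves open how far each bond has come, and bond orders address that question. By bond order is meant the Wiberg bond order in the IAO basis, by charge the IAO charge, at B3LYP-D3(BJ)/def2-SVP. The saddle point carries a C6-C1 bond order of 0.22 at the transition state and an N7-C8 bond order of 0.15. Within the old frameworks of the two partners, the calculation has an N5-N7 bond order of 1.41, a C6-N5 bond order of 2.17 and a C1-C8 bond order of 2.47. Measured against the whole path, C6-C1 has made 17% of its change in bond order, and N7-C8 has made 12% of its change in bond order. The two forming bonds have made 15% of their change in bond order on average. As to the place of the transition state on the path, the blind forecast that the transition state would be early holds: this is an early transition state.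

The charges can then be read on the same structure. Between the partners, partner A has given up 0.03 e of charge at the transition state, and partner B has taken up 0.03 e of charge at the transition state. On partner A the path begins with C6 with a charge of -0.18 e at the reactant end of the path and reaches C6 with a charge of -0.10 e at the transition state. On partner B it begins with C1 with a charge of -0.10 e at the reactant end of the path and reaches C1 with a charge of -0.11 e at the transition state. Turning to the frontier orbitals, the gap from the HOMO of partner A to the LUMO of partner B at B3LYP-D3(BJ)/def2-SVP, 5.3 eV, is larger than the gap from the HOMO of partner B to the LUMO of partner A at B3LYP-D3(BJ)/def2-SVP, 4.4 eV.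

The energies come last. Barriers are counted from the complex of the two partners; unless something else is named they are given in electronic energy, in the gas phase, at ωB97M-V/def2-TZVP//B3LYP-D3(BJ)/def2-SVP. Bringing each partner into its saddle-point shape has a price, and the electronic distortion energy of partner A at B3LYP-D3(BJ)/def2-SVP in the gas phase, 9.4 kcal/mol, is larger than that of partner B, 7.7 kcal/mol. Against this price stands an electronic interaction energy of -12.7 kcal/mol between the two distorted partners at the transition state at B3LYP-D3(BJ)/def2-SVP in the gas phase. The path as a whole carries a reaction energy in electronic energy between the minima at the two ends of the path at ωB97M-V/def2-TZVP//B3LYP-D3(BJ)/def2-SVP in the gas phase that comes to -101.9 kcal/mol. For the climb itself, one figure is a barrier of 4.5 kcal/mol in electronic energy above the separated molecules at B3LYP-D3(BJ)/def2-SVP in the gas phase. The main figure of this discussion is a barrier of 15.2 kcal/mol in electronic energy above the complex of the two partners at ωB97M-V/def2-TZVP//B3LYP-D3(BJ)/def2-SVP in the gas phase. The blind forecast of 14.0 kcal/mol for the barrier in electronic energy above the complex of the two partners at ωB97M-V/def2-TZVP//B3LYP-D3(BJ)/def2-SVP in the gas phase came out 1.2 kcal/mol too low, which counts as a hit.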